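This case opens at the reactant end of the path, with a single molecule whose ring is closed. The reaction as drawn is `CC[C@:2]1(c2ccc(F)cc2)[CH2:3][C:5](=O)[O:1]1>>CC[C:2](c1ccc(F)cc1)=[CH2:3].O=[C:5]=[O:1]`. As drawn, from left to right, this step is a loss of carbon dioxide from a beta-lactone ([2+2] cycloreversion to an alkene). The reactant, `CC[C@:2]1(c2ccc(F)cc2)[CH2:3][C:5](=O)[O:1]1`, holds a four-membered ring. Going round that ring, O1 is bonded to C2, C2 to C3, C3 to C5, and C5 back to O1. C2 carries two further groups, an ethyl group and a fluorophenyl group with its fluorine in the para position, and it is a stereocentre as drawn. C3 is a methylene carbon. C5 is the carbonyl carbon: besides its two bonds in the ring it holds a second oxygen by a double bond.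

On the right-hand side of the arrow stand two molecules. One is the alkene `[CH2:3]=[C:2](CC)c1ccc(F)cc1`, in which C2 keeps the ethyl and fluorophenyl groups and C3 is a methylene end joined to C2 by a double bond. The other is carbon dioxide, `O=[C:5]=[O:1]`, in which C5 holds O1 and the carbonyl oxygen.

Comparing the two sides fixes what must happen in the ring. C3-C5 breaks and C2-O1 breaks; these two bonds share no atom. C3-C2 rises to a double bond, and O1-C5 rises to a double bond. The drawing alone leaves several things open. How high is the climb from the reactant end? Where along the path does the transition state lie? Does the path pass through one stage or more? And do C3-C5 and C2-O1 change together or one after the other?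

Two conventions come in here. Barriers are counted from the minimum at the reactant end of the path; unless something else is named they are given in electronic energy, in the gas phase, at B3LYP-D3(BJ)/def2-SVP. The bond orders are of Wiberg's kind, in the IAO basis and the charges are IAO charges.

The two distances to read in the molecule are those of C3-C5 and C2-O1, the pair of ring bonds that must break. At 5% of the stretch of the path in which the bonds change the electronic energy at B3LYP-D3(BJ)/def2-SVP in the gas phase is 7.9 kcal/mol above the minimum at the reactant end of the path, with C3-C5 at 1.52 Å (bond order 0.94), C2-O1 at 1.71 Å (0.74).

The next place to look is the top of the climb, where the ring atoms stand at the saddle point of the energy. The transition state comes at 55% of the stretch of the path in which the bonds change, and judged by how far the bond changes have come, the transition state is central. The climb to that saddle point comes out as a 27.4 kcal/mol barrier in electronic energy above the minimum at the reactant end of the path at B3LYP-D3(BJ)/def2-SVP in the gas phase. Beside it stands a 34.5 kcal/mol barrier in electronic energy above the minimum at the reactant end of the path at ωB97M-V/def2-TZVP//B3LYP-D3(BJ)/def2-SVP in the gas phase. For the course of the profile, the path has a single stage.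

That leaves the two ring bonds that must break, and how their changes relate. Along the path C3-C5 lags behind C2-O1. Each has a midpoint on the path. C2-O1 is half changed at 35% of the stretch of the path in which the bonds change, and C3-C5 is half changed at 65% of that stretch. The saddle point gives a further view of the pair. At the transition state, C3-C5 is less advanced than C2-O1.

Beyond the saddle point the stretch continues, and the pair of distances remains the thing to read, with C3 and C5 the atoms to watch. At 74% of the stretch of the path in which the bonds change the electronic energy at B3LYP-D3(BJ)/def2-SVP in the gas phase is 19.4 kcal/mol above the minimum at the reactant end of the path, with C3-C5 at 1.93 Å (bond order 0.33), C2-O1 at 2.42 Å (0.03). The point at 74% of that stretch is not the path's end: its energy stands 36.1 kcal/mol above the minimum at the product end of the path. The calculation gives a -16.7 kcal/mol reaction energy in electronic energy between the minima at the two ends of the path at B3LYP-D3(BJ)/def2-SVP in the gas phase.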